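On the left of `COC/[C:3](C)=[S+:1]/[O-:7].FC(F)(F)[C:6]#[CH:9]>>COC[C@@:3]1(C)[S:1][O:7][CH:9]=[C:6]1C(F)(F)F`, C3 carries a methyl group and a methoxymethyl group and is doubly bonded to S1, which bears O7; S1 has a formal positive charge and O7 a formal negative one. In the alkyne, C6 carries the trifluoromethyl group and C9 carries a hydrogen. As drawn, from left to right, this step is a 1,3-dipolar cycloaddition of a sulfine (a thiocarbonyl oxide) to an alkyne. Two bonds form, C3-C6 and O7-C9. C3-S1 drops to a single bond, and C6-C9 is drawn triple on the left and double on the right. The product contains a five-membered ring of C3, S1, O7, C9 and C6.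

The saddle point, where the reacting atoms form a ring of five atoms, and the minima on both sides were optimised at B3LYP-D3(BJ)/def2-SVP; each further level is a single point on those structures. How high is the barrier at each level, and how far does each number lie from that of the optimisation level? The level is B3LYP-D3(BJ)/def2-SVP in the gas phase and the energies are given in electronic energy, unless something else is named; a barrier is counted from the separated molecules.

For this step the calculation gives an 8.2 kcal/mol barrier in electronic energy above the separated molecules at B3LYP-D3(BJ)/def2-SVP in the gas phase. With the basis set exchanged, one single point yields an 8.1 kcal/mol barrier in electronic energy above the separated molecules at B3LYP-D3(BJ)/6-31G(d)//B3LYP-D3(BJ)/def2-SVP in the gas phase. A second exchange of basis set yields an 18.3 kcal/mol barrier in electronic energy above the separated molecules at B3LYP-D3(BJ)/def2-TZVP//B3LYP-D3(BJ)/def2-SVP in the gas phase. A further level, on the basis set of the optimisation, yields an 8.1 kcal/mol barrier in electronic energy above the separated molecules at PBE0-D3(BJ)/def2-SVP//B3LYP-D3(BJ)/def2-SVP in the gas phase. The next single point yields a 20.1 kcal/mol barrier in electronic energy above the separated molecules at M06-2X/def2-TZVP//B3LYP-D3(BJ)/def2-SVP in the gas phase. The last level of the series yields a 19.5 kcal/mol barrier in electronic energy above the separated molecules at ωB97M-V/def2-TZVP//B3LYP-D3(BJ)/def2-SVP in the gas phase.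

What do these levels give for the two sides of the reaction? The optimisation level yields a reaction energy of -71.2 kcal/mol in electronic energy between the separate, relaxed molecules of the two sides at B3LYP-D3(BJ)/def2-SVP in the gas phase. The two single points with an exchanged basis set yield a reaction energy of -69.7 kcal/mol in electronic energy between the separate, relaxed molecules of the two sides at B3LYP-D3(BJ)/6-31G(d)//B3LYP-D3(BJ)/def2-SVP in the gas phase and a reaction energy of -50.2 kcal/mol in electronic energy between the separate, relaxed molecules of the two sides at B3LYP-D3(BJ)/def2-TZVP//B3LYP-D3(BJ)/def2-SVP in the gas phase. The next level yields a reaction energy of -78.1 kcal/mol in electronic energy between the separate, relaxed molecules of the two sides at PBE0-D3(BJ)/def2-SVP//B3LYP-D3(BJ)/def2-SVP in the gas phase. The last two levels yield a reaction energy of -57.4 kcal/mol in electronic energy between the separate, relaxed molecules of the two sides at M06-2X/def2-TZVP//B3LYP-D3(BJ)/def2-SVP in the gas phase and a reaction energy of -58.0 kcal/mol in electronic energy between the separate, relaxed molecules of the two sides at ωB97M-V/def2-TZVP//B3LYP-D3(BJ)/def2-SVP in the gas phase.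

Now the barriers again, each set against the optimisation level, in the same order. For the first single point, in electronic energy in the gas phase, the change from B3LYP-D3(BJ)/def2-SVP to B3LYP-D3(BJ)/6-31G(d)//B3LYP-D3(BJ)/def2-SVP moves the barrier, counted from the separated molecules, by 0.1 kcal/mol, which counts as about the same. For the second, in electronic energy in the gas phase, the change from B3LYP-D3(BJ)/def2-SVP to B3LYP-D3(BJ)/def2-TZVP//B3LYP-D3(BJ)/def2-SVP raises the barrier, counted from the separated molecules, by 10.1 kcal/mol. For the third, in electronic energy in the gas phase, the change from B3LYP-D3(BJ)/def2-SVP to PBE0-D3(BJ)/def2-SVP//B3LYP-D3(BJ)/def2-SVP moves the barrier, counted from the separated molecules, by 0.2 kcal/mol, which counts as about the same. For the fourth, in electronic energy in the gas phase, the change from B3LYP-D3(BJ)/def2-SVP to M06-2X/def2-TZVP//B3LYP-D3(BJ)/def2-SVP raises the barrier, counted from the separated molecules, by 11.8 kcal/mol. For the fifth, in electronic energy in the gas phase, the change from B3LYP-D3(BJ)/def2-SVP to ωB97M-V/def2-TZVP//B3LYP-D3(BJ)/def2-SVP raises the barrier, counted from the separated molecules, by 11.3 kcal/mol.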